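`CO[C:7]1=[C:9](Cl)[CH2:3][N:5]=[N:2][CH2:8]1>>CO[C:7]([C:9](Cl)=[CH2:3])=[CH2:8].[N:5]#[N:2]`

`CO[C:7]1=[C:9](C=O)[CH2:3][N:5]=[N:2][CH2:8]1>>CO[C:7]([C:9](C=O)=[CH2:3])=[CH2:8].[N:5]#[N:2]`

Each of the two reactions drawn here, read from left to right, is a retro-Diels-Alder loss of dinitrogen from a 3,6-dihydropyridazine to a diene.

What stays the same in both reactions is the ring: the chloro member and the formyl member each start from a six-membered ring of four carbon atoms and two adjacent nitrogen atoms. This ring holds two double bonds, N2-N5 and C7-C9. The two methylene groups complete it, with C3 linking C9 to N5 and C8 linking C7 to N2. A methoxy group stands on C7 in both members. In both reactions two bonds break, C3-N5 and C8-N2, and the ring opens with no bond forming between atoms that were unbonded. In the same step, C3-C9 rises to a double bond, C7-C8 rises to a double bond, C9-C7 drops to a single bond and N2-N5 rises to a triple bond. The one group that is changed stands on C9: a chlorine atom in the chloro member, a formyl group in the formyl member. C9 has no bond that breaks, and it is directly bonded to C3, an atom that does have one. The products are dinitrogen and an open-chain diene that keeps the methoxy group and the changed group.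

Both members' barriers are counted from the reactant at its lowest located minimum; every barrier below is an electronic energy at B3LYP-D3(BJ)/def2-SVP; which barrier is the lower is said only for gaps over 1.0 kcal/mol; the geometries come from the gas phase for both media. For the chloro member the barrier in the gas phase is 11.3 kcal/mol, for the formyl member it is 9.5 kcal/mol, a gap of 1.8 kcal/mol with the formyl member as the lower. In a conductor-like polarizable continuum model of toluene, the chloro member has a barrier of 11.3 kcal/mol and the formyl member one of 11.1 kcal/mol, a gap of 0.2 kcal/mol: too close to call. Going from the gas phase to the conductor-like model of toluene, the barrier of the chloro member moves by 0.0 kcal/mol, that of the formyl member by +1.6 kcal/mol; taken as the formyl member's barrier less the chloro member's, the gap is -1.8 kcal/mol in the gas phase and -0.2 kcal/mol in the conductor-like model of toluene, a move of 1.6 kcal/mol. For the 315 pairs counted in this class, which 253 reactions make up, 1.1 kcal/mol is the median size of a barrier's move and 0.2 kcal/mol that of a gap's; eight of ten gaps move by 0.4 kcal/mol or less; among the 144 pairs with a called gap in the gas phase the order is the same in the conductor-like model of toluene for 127, the other way round for none and too close to call for 17; this pair is among those counted. When a further pair of the class is taken up, the gap in the conductor-like model of toluene is usually found within 0.4 kcal/mol of the gap in the gas phase; against a gap's 0.2 kcal/mol, a barrier's own median move is 1.1 kcal/mol: twice as much or more; what is counted is what the change of medium does to a pair's gap, not the error of the continuum model. This pair's gap moves by 1.6 kcal/mol, beyond the allowance of 0.4 kcal/mol; the order of the two is called in the gas phase and too close to call in the conductor-like model of toluene.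

How often such an estimate holds was counted on some computed cases of the class; for further cases it may hold less often.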